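The reactant `[CH3:9][NH:5][C:6]#[C:8][NH2:3]` carries a methyl group, C9, on the amine nitrogen N5, and N5 sits on the alkyne carbon C6; the neighbouring alkyne carbon C8 bears the amino nitrogen N3. The reaction as drawn is `[C:8](#[C:6][NH:5][CH3:9])[NH2:3]>>[H]/[N:5]=[C:6](/[C-:8]=[NH2+:3])[CH3:9]`. C9-C6 forms and C9-N5 breaks, so the methyl group moves from N5 to C6. N5-C6 rises to a double bond, C6-C8 drops to a single bond, and N3-C8 rises to a double bond. The drawn product has a negative formal charge on C8 and a positive formal charge on N3.

From these structures one would expect a shift of the methyl group between neighbouring atoms through a three-centre bridged arrangement. The forecaster reasoned that the methyl group would have no lone pair or pi system to hold it in transit, and that the migration would be intrinsically expensive. The forecaster judged that the charge-separated product would lie above the reactant. The forecaster reasoned that both costs would enter the barrier. For such an endothermic step the transition state should be late and should resemble the product. The forecaster expected C9-N5 to change before C9-C6. The forecaster argued that donation from the lone pair of N5 into the alkyne would permit this ordering. A hidden intermediate seemed unlikely to the forecaster, so the path should run in one stage through one saddle point.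

Unless something else is named, an energy here is an electronic energy at B3LYP-D3(BJ)/def2-SVP in the gas phase, and a barrier is counted from the minimum at the reactant end of the path. Bond orders are Wiberg bond orders in the IAO basis. The path can now be followed from its reactant end. For the two bonds at C9, at 25% of the stretch of the path in which the bonds change the electronic energy at B3LYP-D3(BJ)/def2-SVP in the gas phase is 60.2 kcal/mol above the minimum at the reactant end of the path, with C9-C6 at 1.99 Å (bond order 0.12), C9-N5 at 1.74 Å (0.85).

Where does the transition state lie? The transition state comes at 59% of the stretch of the path in which the bonds change. Around C9, at 59% of the stretch of the path in which the bonds change the electronic energy at B3LYP-D3(BJ)/def2-SVP in the gas phase is 82.3 kcal/mol above the minimum at the reactant end of the path, with C9-C6 at 1.81 Å (bond order 0.51), C9-N5 at 1.94 Å (0.48). The blind forecast that the transition state would be late does not hold: judged by how far the bond changes have come at the transition state, 52% on average (under 40% early, over 60% late), the transition state is central; the per cent of the stretch says where it lies on the way, which is another measure.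

How high is this saddle point? The calculation gives a barrier of 82.6 kcal/mol in electronic energy above the minimum at the reactant end of the path at ωB97M-V/def2-TZVP//B3LYP-D3(BJ)/def2-SVP in the gas phase. The path itself carries a barrier of 82.3 kcal/mol in electronic energy above the minimum at the reactant end of the path at B3LYP-D3(BJ)/def2-SVP in the gas phase. The blind forecast of 56.0 kcal/mol for the barrier in electronic energy above the minimum at the reactant end of the path at B3LYP-D3(BJ)/def2-SVP in the gas phase came out 26.3 kcal/mol too low.

Do the two bonds at C9 change together or one after the other? C9-N5 is half changed at 56% of the stretch of the path in which the bonds change, and C9-C6 is half changed at 59% of that stretch. At the transition state, C9-N5 and C9-C6 are about equally far along. As for the sequence, the blind forecast that C9-N5 would change before C9-C6 along the path stays open: the calculation does not settle it. The forecast that the path would run in one stage holds: along the path the bonds change in one stage.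

The point at 59% of the stretch of the path in which the bonds change is not the path's end: its energy stands 83.5 kcal/mol above the minimum at the product end of the path. The step has a -1.2 kcal/mol reaction energy in electronic energy between the minima at the two ends of the path at B3LYP-D3(BJ)/def2-SVP in the gas phase. The forecast that the product would lie above the reactant does not hold at this level.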